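The forecaster thought first of a shift of the vinyl carbon from nitrogen to oxygen. The structures as drawn show what that means. In the reactant `C#C[N@@H+:9]([O-:8])[CH:2]=C` the nitrogen N9 bears a formal positive charge and four partners: an ethynyl group, a hydrogen, the oxide oxygen O8 with its formal negative charge, and the vinyl carbon C2. In the product `C#C[NH:9][O:8][CH:2]=C` the formal charges are gone, and C2 is attached to O8. Two bonds change in the step: C2-O8 forms and N9-C2 breaks. C2, O8 and N9 are the three reacting atoms, so the transition state contains a ring of three atoms.

The forecaster reasoned that a charge-separated species without a surrounding medium should be strongly destabilised. It reasoned that the product removes both formal charges while keeping the count of bonds, so that the step should release a great deal of energy. The forecaster argued that the pi system of the migrating vinyl carbon could take up electron density from the oxide oxygen and pass density to the nitrogen. The three-centre arrangement was therefore expected to be stabilised relative to the shift of a saturated carbon. The forecaster reasoned that the ethynyl group would draw density from nitrogen and ease the departure of the migrating carbon. Against this, the tight geometry of a small ring was expected to carry a cost, so that the barrier would stay appreciable. On the position of the saddle point, the forecaster inferred that a step with such a driving force should have an early transition state. The breaking bond was expected to be stretched only moderately, and the forming bond was expected to be still long.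

The geometry comes first. The calculation gives an N9-C2 distance of 1.48 Å at the reactant end of the path, and for the bond made in the step it gives a C2-O8 distance of 1.37 Å at the product end of the path. Between these ends lies the saddle point, where the calculation finds lengths of 1.71 Å for C2-O8 and 1.58 Å for N9-C2 at the transition state. As for the course of the change, along the path the bonds change in one stage.

How far has each bond changed at the saddle point? For this question, by bond order is meant the Wiberg bond order in the IAO basis, by charge the IAO charge, at B3LYP-D3(BJ)/def2-SVP. The calculation gives a bond order of 0.47 for C2-O8 at the transition state and a bond order of 0.66 for N9-C2. On the same scale, C2-O8 has covered 41% of the way to its product bond order, and N9-C2 has covered 28% of the way to its product bond order. For the pair as a whole, on average the two forming and breaking bonds stand at 34% of their change in bond order. The calculation also gives a synchronicity of 0.81 at the transition state.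

The charges on the three ring atoms can be traced in the same way. The oxide oxygen carries -0.65 e on O8 at the reactant end of the path, the nitrogen 0.18 e on N9 and the vinyl carbon -0.03 e on C2. At the saddle point the calculation finds -0.44 e on O8 at the transition state, 0.02 e on N9 and 0.11 e on C2.

With geometry and bonding settled, the question becomes how high the saddle point stands. For the energies, the level is ωB97M-V/def2-TZVP//B3LYP-D3(BJ)/def2-SVP in the gas phase and the energies are given in electronic energy, unless something else is named; a barrier is counted from the minimum at the reactant end of the path. The calculation gives a barrier of 27.8 kcal/mol in electronic energy above the minimum at the reactant end of the path at ωB97M-V/def2-TZVP//B3LYP-D3(BJ)/def2-SVP in the gas phase. Three methods were applied to the same structure, and on this one geometry the barrier in electronic energy above the minimum at the reactant end of the path in the gas phase comes to 24.6 kcal/mol at B3LYP-D3(BJ)/def2-SVP, 27.7 kcal/mol at M06-2X/def2-TZVP and 27.8 kcal/mol at ωB97M-V/def2-TZVP. For the step as a whole the calculation gives a reaction energy of -31.1 kcal/mol in electronic energy between the minima at the two ends of the path at ωB97M-V/def2-TZVP//B3LYP-D3(BJ)/def2-SVP in the gas phase.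

The verdicts can now be taken item by item. On the height of the saddle point, the blind forecast of 27.0 kcal/mol for the barrier in electronic energy above the minimum at the reactant end of the path at ωB97M-V/def2-TZVP//B3LYP-D3(BJ)/def2-SVP in the gas phase came out 0.8 kcal/mol too low, which counts as a hit. On its position along the path, the blind forecast that the transition state would be early holds: this is an early transition state. On the forming bond, the blind forecast of 2.00 Å for C2-O8 at the transition state came out 0.29 Å too long. On the breaking bond, the forecast of 1.80 Å for N9-C2 came out 0.22 Å too long.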